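`CCC[N-:8]/[N+:2](C)=[N:6]/C.Cl[C:3]#[CH:7]>>CCC[N:8]1[N:2](C)[N:6](C)[C:3](Cl)=[CH:7]1`

`C/[N:6]=[N+:2](\C)[N-:8]C1CCC1.Cl[C:3]#[CH:7]>>C[N:6]1[N:2](C)[N:8](C2CCC2)[CH:7]=[C:3]1Cl`

As drawn, from left to right, either reaction is a 1,3-dipolar cycloaddition of an azimine to an alkyne.

The propyl member and the cyclobutyl member share the same alkyne, chloroacetylene, and the same chain of three nitrogens, N8-N2-N6. In that azimine, N2 carries a methyl group and the formal plus charge, N6 carries a methyl group and a double bond to N2, and N8 carries the formal minus charge. On the alkyne, C3 bears the chlorine and C7 bears the hydrogen. In both members two bonds form: N6-C3 and N8-C7. No bond breaks as drawn. N6-N2 drops to a single bond, and the triple bond C3-C7 drops to a double bond.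

The one group that is changed stands on N8: a straight propyl chain in the propyl member, and a four-membered cyclobutyl ring joined through one of its carbons in the cyclobutyl member. N8 gains a bond in the reaction, and the changed group is attached directly to it.

Each product is a neutral five-membered ring of three nitrogens in a row and two carbons. The ring runs N8, N2, N6, C3, C7. N2 and N6 keep their methyl groups, C3 keeps its chlorine, C7 keeps its hydrogen, and N8 keeps its propyl or cyclobutyl group.

A gap is called only where it is larger than 1.0 kcal/mol; either member's barrier starts from the separated molecules; each structure is optimised at B3LYP-D3(BJ)/def2-SVP, and the harmonic frequencies are computed on it at the same level; the barriers are given at B3LYP-D3(BJ)/def2-SVP, in the gas phase, all of them; to get the zero-point-corrected energy, the harmonic vibrations' zero-point energy is added to the electronic energy.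

The propyl member's barrier stands at 12.4 kcal/mol and the cyclobutyl member's at 11.3 kcal/mol in electronic energy: the cyclobutyl member has the lower barrier, by 1.1 kcal/mol.

In the zero-point-corrected energy one finds a barrier of 13.4 kcal/mol for the propyl member and of 12.2 kcal/mol for the cyclobutyl member: the cyclobutyl member has the lower barrier, by 1.2 kcal/mol.

The barriers move by +1.0 kcal/mol for the propyl member and by +0.9 kcal/mol for the cyclobutyl member between electronic energy and the zero-point-corrected energy; taken as the cyclobutyl member's barrier less the propyl member's, the gap is -1.1 kcal/mol in electronic energy and -1.2 kcal/mol in the zero-point-corrected energy, a move of 0.1 kcal/mol.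

Among 532 counted pairs that 359 reactions of the class form, by size, the median move is 0.9 kcal/mol for a barrier and 0.2 kcal/mol for a gap, and eight gaps of ten move by 0.3 kcal/mol or less; the order that is called in electronic energy, in 355 pairs, stands in the zero-point-corrected energy in 342, is turned round in none and is too close to call in 13; this pair is among those counted.

As for a further pair of this class, the estimate of the gap in the zero-point-corrected energy is the gap in electronic energy, to within 0.3 kcal/mol in eight cases of ten; a barrier by itself moves by 0.9 kcal/mol in the median, at least twice as far as a gap (0.2 kcal/mol); the 0.3 kcal/mol comes from the spread of the gaps' moves and says nothing of the error of the harmonic treatment.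

For this pair the gap's move is 0.1 kcal/mol: within the 0.3 kcal/mol that covers eight cases of ten; the pair's order holds: the cyclobutyl member has the lower barrier in electronic energy and in the zero-point-corrected energy.

How often such an estimate holds was counted on some computed cases of the class; for further cases it may hold less often.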